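The bonds to make and break come straight off the drawing, `C[C@@H](C1CCC1)[CH:8]=[O+:5][BH-:1](C)C>>C[C@@H](C1CCC1)[CH2:8][O:5][B:1](C)C`: H1-C8 forms and B1-H1 breaks. C8-O5 drops to a single bond. As drawn, from left to right, this step is a hydride shift from boron to carbon in the Lewis adduct of a borane and a carbonyl compound. Now look at what surrounds the moving hydrogen. B1 holds two methyl groups beside H1 and carries a formal minus charge. O5 carries a formal plus charge and links B1 to C8. The chain on C8 starts at a stereocentre bearing a methyl group. That stereocentre also bears a four-membered ring. In the product both formal charges are gone.

Ask for the barrier of this step and several figures can come back, all correct. How high is the climb for H1? What kind of energy is being quoted, and where does the count start?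

To start with the plain case: unless something else is named, an energy here is an electronic energy at ωB97M-V/def2-TZVP on geometries from B3LYP-D3(BJ)/def2-SVP in the gas phase, and a barrier is counted from the reactant at its lowest located minimum. For this hydrogen move the calculation gives a barrier of 10.9 kcal/mol in electronic energy above the reactant at its lowest located minimum at ωB97M-V/def2-TZVP//B3LYP-D3(BJ)/def2-SVP in the gas phase. Now the other kinds of energy, one at a time. Zero-point energy is the vibrational energy that a molecule holds even in its lowest vibrational state. With that term included, the step has a barrier of 10.0 kcal/mol in electronic energy with zero-point energy above the reactant at its lowest located minimum at ωB97M-V/def2-TZVP//B3LYP-D3(BJ)/def2-SVP in the gas phase. Enthalpy brings a barrier of 9.7 kcal/mol in enthalpy above the reactant at its lowest located minimum at ωB97M-V/def2-TZVP//B3LYP-D3(BJ)/def2-SVP in the gas phase. Moving on to free energy in its harmonic form, the step shows a barrier of 10.4 kcal/mol in free energy (harmonic, 1 atm) above the reactant at its lowest located minimum at ωB97M-V/def2-TZVP//B3LYP-D3(BJ)/def2-SVP in the gas phase. Swapping the treatment of the low modes gives a barrier of 10.2 kcal/mol in free energy (low modes after Grimme, 1 atm) above the reactant at its lowest located minimum at ωB97M-V/def2-TZVP//B3LYP-D3(BJ)/def2-SVP in the gas phase. A change of standard state brings the last entry, a barrier of 10.2 kcal/mol in free energy (low modes after Grimme, 1 M) above the reactant at its lowest located minimum at ωB97M-V/def2-TZVP//B3LYP-D3(BJ)/def2-SVP in the gas phase.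

The adduct offers a second starting point, the minimum at the reactant end of the path. Counted from there, the climb comes out as a barrier of 10.2 kcal/mol in electronic energy above the minimum at the reactant end of the path at ωB97M-V/def2-TZVP//B3LYP-D3(BJ)/def2-SVP in the gas phase.

Where does the step lead? The product `C[B:1](C)[O:5][CH2:8][C@@H](C)C1CCC1` has the former H1 on C8 and a neutral boron. The step shows a -45.7 kcal/mol reaction energy in electronic energy between the minima at the two ends of the path at B3LYP-D3(BJ)/def2-SVP in the gas phase. The step has a -45.7 kcal/mol reaction energy in electronic energy between the minima at the two ends of the path at ωB97M-V/def2-TZVP//B3LYP-D3(BJ)/def2-SVP in the gas phase.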